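`Br/[CH:9]=[CH:8]/[CH:4]=[CH2:2].C1CC1[CH:6]=[O:3]>>Br[C@H:9]1[CH:8]=[CH:4][CH2:2][C@@H:6](C2CC2)[O:3]1`

`Br/[CH:9]=[CH:8]/[CH:4]=[CH2:2].CC(C)[CH:6]=[O:3]>>CC(C)[C@@H:6]1[CH2:2][CH:4]=[CH:8][C@H:9](Br)[O:3]1`

The two reactions shown share their class: either one, taken from left to right as drawn, is a hetero-Diels-Alder reaction of a diene with a heterodienophile.

The cyclopropyl member and the isopropyl member share one diene on the left-hand side: a chain of the four carbons C2, C4, C8 and C9, with double bonds C2-C4 and C8-C9 and a bromine atom on C9. Beside it stands an aldehyde, whose carbonyl group consists of C6 and O3. The right-hand side of each member is a single molecule, a six-membered ring of O3, C9, C8, C4, C2 and C6. This ring has two bonds that the left-hand side lacks: C2-C6 forms, and C9-O3 forms. C4-C8, a single bond on the left, rises to a double bond. C2-C4 drops to a single bond, C8-C9 drops to a single bond, and C6-O3 drops to a single bond. The one group that is changed stands on C6: a cyclopropyl group in the cyclopropyl member, an isopropyl group in the isopropyl member. On the left-hand side this group is bonded directly to the carbonyl carbon C6, an atom whose bonds change. On the right-hand side it stands on that same atom, a ring carbon bonded to C2 and O3.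

Lower means more negative or less positive, and a lower member is named only where the two differ by more than 1.0 kcal/mol; neither kind of energy has structures of its own: structures and harmonic frequencies are those of B3LYP-D3(BJ)/def2-SVP; what is compared throughout is the reaction energy at B3LYP-D3(BJ)/def2-SVP in the gas phase; right-hand side less left-hand side, taken between the separate, relaxed molecules of the two sides: that is either member's reaction energy; each free energy is that of ideal gases at 1 atm and 298.15 K; where two molecules become one, the free motion of two is traded for vibration in one, and the entropy so lost puts the reaction energy in free energy above the electronic one. Taken in electronic energy, the reaction energy is -28.6 kcal/mol in the cyclopropyl member's case and -30.5 kcal/mol in the isopropyl member's; the difference comes to 1.9 kcal/mol, and the lower value belongs to the isopropyl member. The cyclopropyl member has a reaction energy of -9.4 kcal/mol in free energy, the isopropyl member one of -10.4 kcal/mol, 1.0 kcal/mol from each other: no lower member is named. Subtracting the cyclopropyl member's reaction energy from the isopropyl member's gives the energy of a formal exchange: the isopropyl member's reaction forwards, the cyclopropyl member's backwards. The step from electronic energy to free energy changes the reaction energy of the cyclopropyl member by +19.2 kcal/mol and that of the isopropyl member by +20.1 kcal/mol: the difference goes from -1.9 kcal/mol to -1.0 kcal/mol, a change of 0.9 kcal/mol. For this class the count runs over 479 pairs, which draw on 470 reactions: 0.3 kcal/mol is the median size of a difference's change, 18.9 kcal/mol that of a reaction energy's shift; in eight pairs out of ten the change is 0.7 kcal/mol or less; of 337 pairs with a lower member in electronic energy, that member is still the lower in free energy in 317, the other one in none, and the call is too close in 20; this pair is part of that count. For one more pair from the class, take the difference in free energy to be its value in electronic energy: within 0.7 kcal/mol of that value eight times out of ten; of the 337 ranked pairs the ranking survives in 317; for a single reaction energy the median shift is 18.9 kcal/mol, two times the difference's 0.3 kcal/mol or more; agreement between the two settings is counted; the accuracy of the harmonic treatment is a separate matter. In this pair the difference changes by 0.9 kcal/mol, outside the rule's 0.7 kcal/mol; in electronic energy the lower reaction energy belongs to the isopropyl member; in free energy the call is too close.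

How often such an estimate holds was counted on some computed cases of the class; for further cases it may hold less often.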